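Notes for later, structures first: `C/[CH:5]=[N+:6](/C)[O-:7].CC[C:3](C)=[CH2:8]>>CC[C@@:3]1(C)[C@@H:5](C)[N:6](C)[O:7][CH2:8]1`. C5 carries a methyl group and one hydrogen, and its neighbour N6 carries a methyl group and O7. On the other partner, C3 bears a methyl and an ethyl group, while C8 is a plain methylene end. As drawn, N6 is positive and O7 is negative, and both are neutral in the product. C5-C3 and O7-C8 are the new bonds. C5-N6 drops to a single bond, and so does C3-C8. The product ring has five atoms: C3, C5, N6, O7 and C8.

The step drawn here, read from left to right, is a 1,3-dipolar cycloaddition of a nitrone to an alkene.

What height to pencil in before any numbers? The forecaster reasoned that C5 must approach a carbon carrying two alkyl groups. It expected that approach and the loss of conjugation in the nitrone to govern the barrier. For the energy of the whole step, the forecaster reasoned that trading two pi bonds for two sigma bonds should make it strongly downhill. It expected the new quaternary carbon and the weak nitrogen-oxygen bond kept in the ring to temper that gain.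

Now the numbers. What follows is electronic energy at ωB97M-V/def2-TZVP on geometries from B3LYP-D3(BJ)/def2-SVP in the gas phase, with each barrier counted from the separated molecules, wherever nothing else is named. The calculation finds a barrier of 22.4 kcal/mol at ωB97M-V/def2-TZVP//B3LYP-D3(BJ)/def2-SVP in the gas phase, in electronic energy, above the separated molecules. The blind forecast of 20.5 kcal/mol for the barrier in electronic energy above the separated molecules at ωB97M-V/def2-TZVP//B3LYP-D3(BJ)/def2-SVP in the gas phase lies 1.9 kcal/mol under the calculated value and counts as a hit.

Same saddle point, other kinds of energy. The first correction brings a barrier of 24.3 kcal/mol at ωB97M-V/def2-TZVP//B3LYP-D3(BJ)/def2-SVP in the gas phase, in electronic energy with zero-point energy, above the separated molecules. Next on the ladder comes a barrier of 23.4 kcal/mol at ωB97M-V/def2-TZVP//B3LYP-D3(BJ)/def2-SVP in the gas phase, in enthalpy, above the separated molecules. Free energy enters with a barrier of 38.0 kcal/mol at ωB97M-V/def2-TZVP//B3LYP-D3(BJ)/def2-SVP in the gas phase, in free energy (harmonic, 1 atm), above the separated molecules. The low-mode treatment yields a barrier of 38.1 kcal/mol at ωB97M-V/def2-TZVP//B3LYP-D3(BJ)/def2-SVP in the gas phase, in free energy (low modes after Grimme, 1 atm), above the separated molecules.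

The standard state of a free energy fixes the reference for each species: a set molarity for a dissolved species, where a gas is referred to a set pressure. With that reference, the harmonic treatment gives a barrier of 36.1 kcal/mol at ωB97M-V/def2-TZVP//B3LYP-D3(BJ)/def2-SVP in the gas phase, in free energy (harmonic, 1 M), above the separated molecules. The low-mode treatment then stands at a barrier of 36.2 kcal/mol at ωB97M-V/def2-TZVP//B3LYP-D3(BJ)/def2-SVP in the gas phase, in free energy (low modes after Grimme, 1 M), above the separated molecules.

All of that counted from the separated molecules. The two partners also form a complex at the reactant end of the path, and that minimum is a starting point of its own. From there the climb comes out as a barrier of 25.8 kcal/mol at ωB97M-V/def2-TZVP//B3LYP-D3(BJ)/def2-SVP in the gas phase, in electronic energy, above the complex of the two partners. Free energy from the same minimum comes to a barrier of 31.0 kcal/mol at ωB97M-V/def2-TZVP//B3LYP-D3(BJ)/def2-SVP in the gas phase, in free energy (harmonic, 1 M), above the complex of the two partners. Counted from the complex of the two partners the barrier in electronic energy at B3LYP-D3(BJ)/def2-SVP in the gas phase is 4.9 kcal/mol higher than counted from the separated molecules. Keep basis-set superposition in mind: with a double-zeta basis, partners that sit close use each other's basis functions, so the complex and the saddle point both come out a few kcal/mol too low relative to the separated molecules.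

Where does the step lead? The calculation returns a reaction energy of -27.4 kcal/mol at ωB97M-V/def2-TZVP//B3LYP-D3(BJ)/def2-SVP in the gas phase, in electronic energy, between the separate, relaxed molecules of the two sides. The blind forecast of -29.0 kcal/mol for the reaction energy in electronic energy between the separate, relaxed molecules of the two sides at ωB97M-V/def2-TZVP//B3LYP-D3(BJ)/def2-SVP in the gas phase lies 1.6 kcal/mol under the calculated value and counts as a hit. The path shows a reaction energy of -21.8 kcal/mol at ωB97M-V/def2-TZVP//B3LYP-D3(BJ)/def2-SVP in the gas phase, in electronic energy, between the minima at the two ends of the path. It also carries a reaction energy of -16.5 kcal/mol at B3LYP-D3(BJ)/def2-SVP in the gas phase, in electronic energy, between the minima at the two ends of the path.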